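The ring of atoms in which the bonds change has five members at the saddle point, and the reaction as drawn brings them together: `C[C:4](C)=[S+:9][O-:8].CCOC(=O)[C:1]#[CH:7]>>CCOC(=O)[C:1]1=[CH:7][C:4](C)(C)[S:9][O:8]1`. Three of the five, C4, S9 and O8, come from `CC(C)=[S+][O-]`, and the other two, C1 and C7, come from `C#CC(=O)OCC`.

What does each partner bring to that ring? In the first partner, C4 carries two methyl groups and a double bond to S9. S9 bears a formal positive charge, and O8, joined to S9 by a single bond, bears a formal negative charge. The chain of three atoms therefore has two ends, C4 and O8, and each of them can take a new bond. In the second partner, C1 and C7 are joined by a triple bond. C1 carries the ester group, and C7 carries the hydrogen of the alkyne.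

Which ends join? The product gives the answer: `CCOC(=O)[C:1]1=[CH:7][C:4](C)(C)[S:9][O:8]1`. C4 is bonded to C7, and O8 is bonded to C1. The carbon with the hydrogen thus comes to stand beside the carbon with the two methyl groups, and the carbon with the ester group comes to bear oxygen. Two bonds form in the same step, C4-C7 and O8-C1.

What becomes of the bonds already there? C4-S9 drops to a single bond, so C4 ends with four single bonds: to the two methyl groups, to S9 and to C7. C7-C1 drops to a double bond, and that double bond stays within the new ring. S9 and O8 bear no formal charge in the product.

What has been built, then? The product is a five-membered ring in which sulfur and oxygen stand side by side, with the ester group on the alkene carbon that is bonded to oxygen.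

No structure was relaxed in a solvent: each number there rests on single points at the gas-phase geometries and is set against the gas phase; energies are electronic, at B3LYP-D3(BJ)/def2-SVP, the barrier counted from the complex of the two partners; 0.5 kcal/mol or less counts as about the same.

For this step the calculation gives a barrier of 19.0 kcal/mol in the gas phase.

Acetonitrile raises the barrier by 0.2 kcal/mol in the conductor-like model and lowers it by 0.3 kcal/mol in SMD: both count as about the same as in the gas phase.

Toluene raises the barrier by 0.1 kcal/mol in the conductor-like model and lowers it by 0.4 kcal/mol in SMD: both count as about the same as in the gas phase.

In the conductor-like model the barrier comes out about the same in acetonitrile and in toluene: 0.1 kcal/mol apart.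

The charges are IAO charges.

The labelled atoms are C4 with its two methyl groups, S9 and O8 of the first partner, and C1 with its ester group and C7 with its hydrogen of the second; at them C4-C7 and O8-C1 form, C4-S9 drops to a single bond and C7-C1 drops to a double bond.

The labelled atoms bear 0.39 e less charge, whatever its sign, at the transition state than at the reactant end of the path.

Of every 100 steps computed alike whose labelled atoms bear over 0.10 e less charge, signs aside, at the transition state, acetonitrile in the conductor-like model lowers the barrier in 31, leaves it about the same in 36 and raises it in 33: this step is one of the 36 with about the same barrier; in SMD acetonitrile leaves this step's barrier about the same. B3LYP-D3(BJ)/def2-SVP puts this step's gas-phase barrier too low: on the same geometries ωB97M-V/def2-TZVP gives 26.8 kcal/mol.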